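`CCO/[C:5](=[CH:9]/[CH-:1][N+:6]#[C:7]C)[CH3:2]`

Study notes, to reread later. Start with the reactant and what hangs on each reacting atom. C5 carries the ethoxy group and a methyl group, whose carbon is C2, and C5 is double-bonded to C9. C9 and C1 each carry one hydrogen. C1 has the formal negative charge and is bonded to N6, which has the formal positive charge. N6 is triple-bonded to C7, and C7 carries a second methyl group. H2 is one of the hydrogens on C2.

The whole thing as drawn: `CCO/[C:5](=[CH:9]/[CH-:1][N+:6]#[C:7]C)[CH3:2]>>CCO[C:5](/[CH:9]=[CH:1]\[N:6]=[CH:7]\C)=[CH2:2]`

The step drawn here, read from left to right, is a [1,6] shift of hydrogen from a methyl group, cis to the dipole on the far carbon of the vinyl group, to the nitrile carbon of a C-vinyl nitrile ylide, giving a 2-azatriene.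

Walk the chain: C2, C5, C9, C1, N6, C7. That makes six atoms, with the donating carbon at one end and the receiving carbon at the other. One bond forms and one breaks: H2-C7 forms and H2-C2 breaks. In the same step C2-C5 rises to a double bond, C9-C1 rises to a double bond, C5-C9 drops to a single bond, and N6-C7 drops to a double bond. The drawn product has no formal charges left. C2 is now a methylene end on C5, which keeps its ethoxy group, and C7 holds its methyl group plus the former H2.

What I want from the path: where the transition state lies, how high it stands, and what the reaction energy comes to.

Conventions for everything below: unless the sentence names something else, read every energy as electronic energy at B3LYP-D3(BJ)/def2-SVP in the gas phase and every barrier as measured from the minimum at the reactant end of the path. Also, the bond orders are of Wiberg's kind, in the IAO basis.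

Take H2 and its two neighbours, C2 and C7. 26% into the stretch of the path in which the bonds change, the electronic energy at B3LYP-D3(BJ)/def2-SVP in the gas phase stands at 5.8 kcal/mol above the minimum at the reactant end of the path; H2-C7 is 1.96 Å long (bond order 0.08), H2-C2 is 1.12 Å long (0.86).

Where does the transition state lie?

The transition state comes at 65% of the stretch of the path in which the bonds change.

Read by bond order, is that transition state early, central or late?

At the transition state the two forming and breaking bonds stand, on average, at 44% of their change in bond order; under 40% counts as early and over 60% as late, so it is central; the per cent of the stretch measures something else, the place on the way.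

How high does the step climb?

The calculation gives the step a barrier that comes to 11.3 kcal/mol above the minimum at the reactant end of the path, in electronic energy at B3LYP-D3(BJ)/def2-SVP in the gas phase. Beside it stands a barrier that comes to 13.8 kcal/mol above the minimum at the reactant end of the path, in electronic energy at ωB97M-V/def2-TZVP//B3LYP-D3(BJ)/def2-SVP in the gas phase.

The path has a single stage.

Back to H2 and the same two carbons, C2 and C7. 74% into the stretch of the path in which the bonds change, the electronic energy at B3LYP-D3(BJ)/def2-SVP in the gas phase stands at 7.0 kcal/mol above the minimum at the reactant end of the path; H2-C7 is 1.21 Å long (bond order 0.67), H2-C2 is 1.55 Å long (0.25).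

The path goes on beyond the point at 74% of that stretch: the energy there is still 24.5 kcal/mol above the minimum at the product end of the path.

For the step as a whole, the calculation has a reaction energy of -17.5 kcal/mol between the minima at the two ends of the path, in electronic energy at B3LYP-D3(BJ)/def2-SVP in the gas phase.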